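Which bonds have to be made and broken in `C[C@H:1]1[N:5]=[N:4][CH2:9][CH:6]=[C:8]1C(F)(F)F>>C/[CH:1]=[C:8](/C(F)(F)F)[CH:6]=[CH2:9].[N:5]#[N:4]`? You find two that break, C1-N5 and C9-N4, and no new bond is made between atoms that were apart. The step drawn here, read from left to right, is a retro-Diels-Alder loss of dinitrogen from a 3,6-dihydropyridazine to a diene. What is the reactant? It is a six-membered ring of C1, N5, N4, C9, C6 and C8, with one double bond at N4-N5 and another at C6-C8. What leaves the ring? N4 and N5 depart as dinitrogen, the second product, and N4-N5 is double in the ring and triple in that small molecule. What remains is an open chain of four carbons, C1, C8, C6 and C9. Here C1-C8 rises to a double bond, C6-C9 rises to a double bond, and C8-C6 drops to a single bond. What do you see at the reacting atoms? C1 carries a methyl group and one hydrogen and is a stereocentre as drawn, C8 carries the trifluoromethyl group, C6 has one hydrogen, and C9 is a methylene. In the diene as drawn, the methyl group and the trifluoromethyl group stand trans across C1-C8. A solvent model enters by single points alone, on the geometries optimised in the gas phase; barriers are told in electronic energy, at B3LYP-D3(BJ)/def2-SVP; as its zero a barrier has the reactant at its lowest located minimum. This step has a barrier of 12.5 kcal/mol in the gas phase and one of 13.6 kcal/mol in a conductor-like polarizable continuum model of toluene: a change of +1.1 kcal/mol. With 345 steps of this class counted, the same change of medium shifts the barrier by +1.0 kcal/mol in the median, and by +0.5 kcal/mol to +1.2 kcal/mol in eight of ten; this step is one of the counted; it lies within that span. Should a further step of the class come up, the estimate of the barrier in the conductor-like model of toluene is the value in the gas phase plus 1.0 kcal/mol; the margin on that is 0.5 kcal/mol (so far does the span reach from its median); no error of a continuum model is in that margin, only the spread of the shift. With this step's own numbers the rule reads 12.5 kcal/mol plus 1.0 kcal/mol, or 13.5 kcal/mol, beside 13.6 kcal/mol computed in the conductor-like model of toluene; the gap, 0.1 kcal/mol, lies inside the margin; with nothing added the gap would be 1.1 kcal/mol.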